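Let us start with what stands on the reacting atoms. On the left we have `[C-:4]#[N+:5][CH2:1]CCCC`: C1 is a methylene carbon carrying a butyl chain, and it is bonded to N5, which is joined by a triple bond to the terminal C4. N5 carries the formal plus and C4 the formal minus. On the right, `CCCC[CH2:1][C:4]#[N:5]` has C1 bonded to C4, N5 is the terminal atom of the triple bond, and no formal charges remain.

The step drawn here, read from left to right, is a rearrangement of an isocyanide to a nitrile.

Two bonds change: C1-C4 forms and C1-N5 breaks.

From these structures alone, what should we look for? The forecaster pictured C1 bridging N5 and C4 at the saddle point. The forecaster reasoned that C1 would carry partial positive character there and that the butyl chain would offer it only weak help. The forecaster thought that the triple bond should stay largely intact, and it thought that the price of the climb would lie in the bridged geometry and in the partial heterolysis of C1-N5. For the two ends of the step, the forecaster judged that the isocyanide would be the less stable isomer. The forecaster reasoned that the nitrile would gain from having C1-C4 in place of C1-N5 and from relieving the charge separation, so the step should clearly release energy.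

Now we turn to the calculation. Barriers are counted from the reactant at its lowest located minimum; unless something else is named they are given in electronic energy, in the gas phase, at ωB97M-V/def2-TZVP//B3LYP-D3(BJ)/def2-SVP. For the climb over the saddle point, the calculation finds a barrier of 37.9 kcal/mol in electronic energy above the reactant at its lowest located minimum at ωB97M-V/def2-TZVP//B3LYP-D3(BJ)/def2-SVP in the gas phase. The blind forecast of 38.0 kcal/mol for the barrier in electronic energy above the reactant at its lowest located minimum at ωB97M-V/def2-TZVP//B3LYP-D3(BJ)/def2-SVP in the gas phase lies 0.1 kcal/mol over the calculated value and counts as a hit.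

Comparing the two ends of the step, we arrive at a -20.5 kcal/mol reaction energy in electronic energy between the separate, relaxed molecules of the two sides at ωB97M-V/def2-TZVP//B3LYP-D3(BJ)/def2-SVP in the gas phase. The blind forecast of -24.0 kcal/mol for the reaction energy in electronic energy between the separate, relaxed molecules of the two sides at ωB97M-V/def2-TZVP//B3LYP-D3(BJ)/def2-SVP in the gas phase lies 3.5 kcal/mol under the calculated value.

We can also ask where the count begins. Starting at the minimum at the reactant end of the path, we have a barrier of 37.9 kcal/mol in electronic energy above the minimum at the reactant end of the path at ωB97M-V/def2-TZVP//B3LYP-D3(BJ)/def2-SVP in the gas phase.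

Next we leave the geometries where they are and change the method used for the energy. Keeping the structures of the saddle point and of the minima on both sides as B3LYP-D3(BJ)/def2-SVP gave them, the barrier in electronic energy above the reactant at its lowest located minimum in the gas phase is 43.4 kcal/mol at B3LYP-D3(BJ)/def2-SVP, 40.2 kcal/mol at B3LYP-D3(BJ)/6-31G(d), 40.0 kcal/mol at M06-2X/6-31G(d), 39.8 kcal/mol at PBE0-D3(BJ)/def2-TZVP and 37.9 kcal/mol at ωB97M-V/def2-TZVP. We can also read each entry as a shift against the method that built the geometries. Set against B3LYP-D3(BJ)/def2-SVP, B3LYP-D3(BJ)/6-31G(d)//B3LYP-D3(BJ)/def2-SVP lowers the barrier, counted from the reactant at its lowest located minimum, by 3.2 kcal/mol, both in electronic energy in the gas phase. Next along the row, set against B3LYP-D3(BJ)/def2-SVP, M06-2X/6-31G(d)//B3LYP-D3(BJ)/def2-SVP lowers the barrier, counted from the reactant at its lowest located minimum, by 3.4 kcal/mol, both in electronic energy in the gas phase. Then comes the third entry of this kind: set against B3LYP-D3(BJ)/def2-SVP, PBE0-D3(BJ)/def2-TZVP//B3LYP-D3(BJ)/def2-SVP lowers the barrier, counted from the reactant at its lowest located minimum, by 3.6 kcal/mol, both in electronic energy in the gas phase.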